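`O=[C:8](O)[O:9][C:3](=O)[O:4]O`

One group differs between the two structures, and I start there. C8 carries a hydroxy group in `O=[C:8](O)[O:9][C:3](=O)[O:4]O` and a methyl group in `C[C:8](=O)[O:9][C:3](=O)[O:4]O`. The rest of the two molecules is identical. Where does C8 sit relative to the reacting atoms? I write the step out for the hydroxy member: `O=[C:8](O)[O:9][C:3](=O)[O:4]O>>O=[C:3]=[O:9].O=[C:8](O)[O:4]O`. C8-O4 forms. C8-O9 breaks. C3-O4 breaks. C3-O9 rises to a double bond. The reacting atoms C8, O9, C3 and O4 form a ring of four atoms at the transition state. So the varied group stands right on a reacting atom, one that takes on a new bond and gives up an old one.

Three questions now. What happens to the barrier? What happens to the two bonds at C8? What happens at C3 and at the end of the step?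

Before any energy, I fix the terms: the level is ωB97M-V/def2-TZVP//B3LYP-D3(BJ)/def2-SVP in the gas phase and the energies are given in electronic energy, unless something else is named; a barrier is counted from the minimum at the reactant end of the path. In the calculation, going from the methyl member to the hydroxy member raises the barrier in electronic energy above the minimum at the reactant end of the path at ωB97M-V/def2-TZVP//B3LYP-D3(BJ)/def2-SVP in the gas phase by 6.6 kcal/mol, from 34.6 kcal/mol to 41.2 kcal/mol. I commit to that number and move to the two saddle points. For the bonds I need a scale too: bond orders are Wiberg bond orders in the IAO basis, at B3LYP-D3(BJ)/def2-SVP. Where on the path do they stand? The transition state is central in both members.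

I take C8-O4 now, the new bond at the carbon that carries the group. How long is it in each member? C8-O4 at the transition state of the methyl member, 1.78 Å, is longer than that bond at the transition state of the hydroxy member, 1.67 Å. How far has it come? The share of its change in bond order that C8-O4 has made at the transition state of the hydroxy member, 50%, is larger than that at the transition state of the methyl member, 40%.

Then the bond that breaks at the same carbon. How far has C8-O9 gone? The share of its change in bond order that C8-O9 has made at the transition state of the hydroxy member, 54%, is smaller than that at the transition state of the methyl member, 60%.

Now I put the two bonds at C8 side by side, one member at a time. Which has come further? At the transition state of the methyl member, C8-O9 is further along than C8-O4. The hydroxy member I read the same way. C8-O9 and C8-O4 are about equally far along at the transition state of the hydroxy member.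

C3 lies two bonds away from C8, through O9. What does the change do to C3-O4? The two members are about the same in the C3-O4 distance and the share of its change in bond order that C3-O4 has made, all at the transition state. That bond is done, and I turn to the end of the step.

The methyl member ends in `CC(=O)OO` and the hydroxy member in `O=C(O)OO`, each beside carbon dioxide. What energy separates the two ends of each path? The reaction energy in electronic energy between the minima at the two ends of the path at ωB97M-V/def2-TZVP//B3LYP-D3(BJ)/def2-SVP in the gas phase for the hydroxy member, -17.0 kcal/mol, is higher than that for the methyl member, -19.3 kcal/mol.

One distance remains, at the bond that breaks on C8. C8-O9 at the transition state of the methyl member, 1.85 Å, is longer than that bond at the transition state of the hydroxy member, 1.75 Å. Does the barrier go along with the C8-O9 distance at the transition state? In this pair the lower barrier in electronic energy above the minimum at the reactant end of the path at ωB97M-V/def2-TZVP//B3LYP-D3(BJ)/def2-SVP in the gas phase goes with the longer C8-O9 distance at the transition state.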